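In `C=[C:6]([CH:9]=[C:1](O)O)[CH2:2][CH3:3]>>[CH2:3]=[CH2:2].C=[C:6]=[CH:9][CH:1](O)O` one bond has to be made, C1-H3, and two have to be broken, C3-H3 and C2-C6. A carbon-hydrogen bond forms, a carbon-carbon bond breaks, a carbon-hydrogen bond breaks, two carbon-carbon single bonds become double bonds and a carbon-carbon double bond becomes a single bond: this pattern the step shares with the other members of its class, steps that start from one molecule, all from two public data sets, all recomputed alike. The class takes in which changing bonds share an atom and leaves out all else in a structure; in size the members go up to 10 non-hydrogen atoms.

The reactant `C=[C:6]([CH:9]=[C:1](O)O)[CH2:2][CH3:3]` is an open-chain diene. One of its double bonds joins C1 and C9, and C1 carries two hydroxyl groups and no hydrogen of its own. C9 bears one hydrogen and is linked to C6. C6 carries a methylene group through the second double bond of the diene, and it carries an ethyl group through C2. In that ethyl group C2 is the methylene carbon and C3 the methyl carbon, and H3 is one of the three hydrogens on C3. H3 moves from C3 to C1, at the other end of the diene. At the saddle point the reacting atoms form a ring of six atoms: H3, C3, C2, C6, C9 and C1. C2-C3 rises to a double bond, and C2 and C3 leave as ethene, `[CH2:3]=[CH2:2]`. C6-C9 rises to a double bond and C1-C9 drops to a single bond. The other product, `C=[C:6]=[CH:9][CH:1](O)O`, is an allene: C6 now stands between two double bonds, one to its methylene group and one to C9, and C1 now bears the former H3 beside its two hydroxyl groups.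

Counted from the minimum at the reactant end of the path: electronic energies, gas phase, geometries from B3LYP-D3(BJ)/def2-SVP throughout. This step's barrier reads 73.2 kcal/mol at B3LYP-D3(BJ)/def2-SVP and 77.0 kcal/mol at ωB97M-V/def2-TZVP, a move by +3.8 kcal/mol. Among the 50 steps of its class computed alike the median move is +6.9 kcal/mol; between +5.2 kcal/mol and +10.1 kcal/mol lie eight of ten: this step lies under the lower end of that span. Take the barrier at B3LYP-D3(BJ)/def2-SVP of a next step computed alike and add the median of its class; the barrier at ωB97M-V/def2-TZVP should lie within 3.2 kcal/mol of that: in the class itself that held for eight of ten or more of the steps. Left as it stands, this step's 73.2 kcal/mol at B3LYP-D3(BJ)/def2-SVP lies 3.8 kcal/mol from its barrier at ωB97M-V/def2-TZVP; adding the median gives 80.1 kcal/mol and leaves 3.1 kcal/mol: within the allowance; the allowance is the longer of the span's two sides from the median, so a step beyond the end nearer the median can still lie within the allowance. This step is one of the 50 steps counted.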